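`COC(=O)[C:3]1=[CH:5][CH:2]=[CH:6][CH2:9][S:8]1>>COC(=O)[C:3](/[CH:5]=[CH:2]\[CH:6]=[CH2:9])=[S:8]`

`N#Cc1ccc([C:3]2=[CH:5][CH:2]=[CH:6][CH2:9][S:8]2)cc1>>N#Cc1ccc([C:3](/[CH:5]=[CH:2]\[CH:6]=[CH2:9])=[S:8])cc1`

The pair shown is made of two reactions of a single class: from left to right as drawn, a six-electron ring opening of a 2H-thiopyran, in which the bond from sulfur to the saturated ring carbon breaks, to an open-chain thiocarbonyl compound with a cis middle double bond each time.

The two reactions differ in one group, the one on C3: the methoxycarbonyl member bears a methoxycarbonyl group there, bonded through its carbonyl carbon, and the 4-cyanophenyl member bears a 4-cyanophenyl group, bonded through the ring carbon para to the cyano group. On the left-hand side of each reaction stands a six-membered ring of S8, C3, C5, C2, C6 and C9, with C9 as its methylene carbon. On the right-hand side stands an open chain with S8 at one end, as the sulfur of a thiocarbonyl unit on C3, and C9 at the other, as a terminal methylene carbon. In both members one bond breaks, S8-C9, and the ring is gone. S8-C3 rises to a double bond. C9-C6 rises to a double bond, and C2-C5 rises to a double bond. C6-C2 drops to a single bond, and C5-C3 drops to a single bond. The varied group stands on C3 on both sides of each reaction, directly on an atom whose bonds change, and that atom is bonded to S8 and C5 on both sides.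

The level B3LYP-D3(BJ)/def2-SVP and electronic energy are common to the four reaction energies; the structures of reactants and products were optimised once, in the gas phase, and both media use them; one definition serves both members: right-hand side less left-hand side, taken between the reactant and the product, each at its lowest located minimum; lower means more negative or less positive, and a lower member is named only where the two differ by more than 1.0 kcal/mol. In the gas phase the methoxycarbonyl member shows a reaction energy of 19.2 kcal/mol, the 4-cyanophenyl member one of 16.2 kcal/mol; the difference comes to 3.0 kcal/mol, and the lower value belongs to the 4-cyanophenyl member. In a conductor-like polarizable continuum model of acetonitrile the reaction energy of the methoxycarbonyl member is 19.3 kcal/mol and that of the 4-cyanophenyl member 15.9 kcal/mol; the two differ by 3.4 kcal/mol, with the 4-cyanophenyl member the lower. The difference, the 4-cyanophenyl member's reaction energy less the methoxycarbonyl member's, is itself a reaction energy: that of a formal exchange, the 4-cyanophenyl member's reaction run forwards and the methoxycarbonyl member's run backwards. As the medium changes, the methoxycarbonyl member's reaction energy shifts by +0.1 kcal/mol, the 4-cyanophenyl member's by -0.3 kcal/mol; the difference was -3.0 kcal/mol and becomes -3.4 kcal/mol: a change of 0.4 kcal/mol. From 205 reactions of this class 222 pairs were formed and counted: one reaction energy shifts by 1.5 kcal/mol and a pair's difference by 0.6 kcal/mol (median sizes); in eight pairs out of ten the difference changes by 1.3 kcal/mol at most; a lower member can be named in the gas phase in 181 pairs: in the conductor-like model of acetonitrile the same member is lower in 173, the other in none, and the call is too close in 8; this pair was itself counted. Looking ahead to the next pair of this class, no correction is applied: the difference in the gas phase is taken over in the conductor-like model of acetonitrile, and eight times out of ten that misses by 1.3 kcal/mol or less; of the 181 ranked pairs the ranking survives in 173; single reaction energies are shifted at least twice as much, 1.5 kcal/mol against 0.6 kcal/mol in the median; what is measured is the change of medium, not the error of the continuum model. In this pair the difference changes by 0.4 kcal/mol, within the rule's 1.3 kcal/mol; in the gas phase as in the conductor-like model of acetonitrile, the lower reaction energy belongs to the 4-cyanophenyl member.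

How often such an estimate holds was counted on some computed cases of the class; for further cases it may hold less often.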